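How high is the barrier of this step, and how can one saddle point carry several numbers?

Good question, and the structures come first. Here is the step as drawn: `COC(=O)[C@:7]12C(C)(C)C[C@H:2]([CH:1]=[CH:5]1)[O:6][C:3]2=O>>COC(=O)[C:7]1=[CH:5][CH:1]=[CH:2]CC1(C)C.O=[C:3]=[O:6]`. C7 is a quaternary carbon: it carries the methyl ester group, the ring carbon with two methyl groups, the alkene carbon C5 and the lactone carbonyl carbon C3. C2, at the other bridgehead, carries one hydrogen, a ring methylene, the alkene carbon C1 and the ring oxygen O6. Between the two bridgeheads runs a bridge of O6 and C3, and C3 also bears its own carbonyl oxygen.

Two bonds break, C7-C3 and C2-O6, and that bridge leaves as carbon dioxide. In the remaining ring, C7-C5 rises to a double bond, C1-C2 rises to a double bond and C5-C1 drops to a single bond. In the departing molecule, O6-C3 rises to a double bond.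

The step drawn here, read from left to right, is a retro-Diels-Alder loss of carbon dioxide from the bicyclic adduct of a 2-pyrone and an alkene.

The transition state in question has the s-trans shape: the carbonyl group on C7 that takes no part in the reaction has its oxygen on the side of its bond to C7 away from the forming double bond C7-C5.

So what is open? How high does this saddle point stand above the reactant? How far does that figure move when the same geometries are read at other levels? And where does the path end?

Now for a number, and with it the convention: barriers are counted from the reactant at its lowest located minimum; unless something else is named they are given in electronic energy, in the gas phase, at ωB97M-V/def2-TZVP//B3LYP-D3(BJ)/def2-SVP. The step carries a barrier in electronic energy above the reactant at its lowest located minimum at ωB97M-V/def2-TZVP//B3LYP-D3(BJ)/def2-SVP in the gas phase that comes to 35.6 kcal/mol.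

Next, hold the geometries and change the level. Side by side, the barrier in electronic energy above the reactant at its lowest located minimum in the gas phase, always with the saddle point and the minima on both sides as optimised at B3LYP-D3(BJ)/def2-SVP, comes to 28.7 kcal/mol at B3LYP-D3(BJ)/def2-SVP, 35.9 kcal/mol at M06-2X/def2-TZVP, 33.2 kcal/mol at ωB97X-D/6-311+G(d,p), 35.9 kcal/mol at ωB97X-D/def2-SVP and 35.6 kcal/mol at ωB97M-V/def2-TZVP.

Taking the geometry's own level as the reference, going from B3LYP-D3(BJ)/def2-SVP to M06-2X/def2-TZVP//B3LYP-D3(BJ)/def2-SVP, in electronic energy in the gas phase, raises the barrier, counted from the reactant at its lowest located minimum, by 7.2 kcal/mol. In the same way, going from B3LYP-D3(BJ)/def2-SVP to ωB97X-D/6-311+G(d,p)//B3LYP-D3(BJ)/def2-SVP, in electronic energy in the gas phase, raises the barrier, counted from the reactant at its lowest located minimum, by 4.5 kcal/mol. Likewise, going from B3LYP-D3(BJ)/def2-SVP to ωB97X-D/def2-SVP//B3LYP-D3(BJ)/def2-SVP, in electronic energy in the gas phase, raises the barrier, counted from the reactant at its lowest located minimum, by 7.2 kcal/mol.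

That leaves the end of the path: the ring `COC(=O)C1=CC=CCC1(C)C` and carbon dioxide, `O=C=O`. The step has a reaction energy in electronic energy between the minima at the two ends of the path at B3LYP-D3(BJ)/def2-SVP in the gas phase that comes to -14.8 kcal/mol. It also has a reaction energy in electronic energy between the minima at the two ends of the path at ωB97M-V/def2-TZVP//B3LYP-D3(BJ)/def2-SVP in the gas phase that comes to -10.4 kcal/mol.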